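Bonds to make and break, read off `[N-:2]=[N+:3]=[O:1].CC(C)(C)[CH:4]=[C:7](C)C>>CC(C)(C)[C@H:4]1[O:1][N:3]=[N:2][C:7]1(C)C`: O1-C4 and N2-C7 are new on the product side, O1-N3 drops to a single bond, and C4-C7 drops to a single bond. No pair of atoms comes apart entirely. The step drawn here, read from left to right, is a 1,3-dipolar cycloaddition of nitrous oxide to an alkene.

The left side holds two molecules. Nitrous oxide, `[N-:2]=[N+:3]=[O:1]`, is a chain of three atoms with N3 in the middle and a double bond to each neighbour. The formal charges are minus on N2 and plus on N3, and O1 carries none. The alkene is `C[C:7](C)=[CH:4]C(C)(C)C`: C4 bears one hydrogen and a tert-butyl group, and C7 bears two methyl groups.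

The right side is one neutral molecule, `CC(C)(C)[C@H:4]1[O:1][N:3]=[N:2][C:7]1(C)C`, with a five-membered ring of O1, N3, N2, C7 and C4. The ring holds one double bond, between N2 and N3, and O1 is its only oxygen. O1 is bound to the carbon with the tert-butyl group, and N2 to the carbon with the two methyl groups. C4 is a stereocentre, drawn with a defined configuration, while C7 is none, as its two methyl groups are alike.

Electronic energies in the gas phase are used throughout; reaction energies are differences between the separate, relaxed molecules of the two sides; only the level of the energy changes: the geometries are those of B3LYP-D3(BJ)/def2-SVP. At B3LYP/def2-SVP this step's reaction energy is -3.3 kcal/mol; at B3LYP-D3(BJ)/def2-SVP it is -9.9 kcal/mol: a shift of -6.6 kcal/mol. Within the class, over 152 counted steps, the median shift is -5.1 kcal/mol, with eight of ten between -6.3 kcal/mol and -3.9 kcal/mol; this step is among those counted and lies under that span. Given a further step of the class, its reaction energy at B3LYP/def2-SVP less 5.1 kcal/mol stands for the one at B3LYP-D3(BJ)/def2-SVP, with a margin of 1.2 kcal/mol (how far the span above reaches from its median); the margin tells how well the one level can stand in for the other in this class, not how accurate either is. On this step: -3.3 kcal/mol less 5.1 kcal/mol gives -8.4 kcal/mol; the calculation at B3LYP-D3(BJ)/def2-SVP has -9.9 kcal/mol, a gap of 1.5 kcal/mol, outside the margin.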